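For the step below, how high is the barrier, how long is the forming bond at the transition state, and where on the path does the saddle point lie?

The forecaster saw the step as drawn, with the bonds that change, the level and the medium, and it saw no number of the calculation. The step is `COC(=O)[CH-:4][N+:8](=O)[O-].CO[C:5](=O)[C:6](Br)=[CH2:9]>>COC(=O)[C@H:4]([N+:8](=O)[O-])[CH2:9]/[C:6](Br)=[C:5](\[O-])OC`. As drawn, from left to right, this step is a conjugate addition to an unsaturated carbonyl compound. Partner A is `COC(=O)[CH-:4][N+:8](=O)[O-]`, which bears C4 and N8, and partner B is `[CH2:9]=[C:6](Br)[C:5](=O)OC`, which bears C5, C6 and C9.

Partner A is an anion. C4 carries one hydrogen, the ester group and N8 of the nitro group, and the drawn negative charge is placed on C4. Partner B is neutral. Its double bond joins C6 to the methylene end C9, and C6 also carries the bromine and the ester carbon C5. In the drawn product C4 is bonded to C9, and C9 is a methylene group between C4 and C6. The bromine is still on C6, C6 is doubly bonded to C5, and C5 carries the methoxy group and an oxygen with the negative charge. C4-C9 forms, C9-C6 drops to a single bond, C6-C5 rises to a double bond and the carbonyl bond of C5 drops to a single bond. No bond is drawn as breaking.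

The forecaster reasoned that the nitro group and the ester group on C4 would make this carbanion soft and not very reactive. It reasoned that the ester group and the bromine on C6 would make C9 quite electrophilic. The forecaster thought that the polar solvent would stabilise the delocalised anion well, and that this would raise the barrier. The forecaster judged from all this what the barrier above the separated molecules should be. The forecaster pictured C4 approaching the methylene end with the bond partly formed. It thought that the alkene would only begin to pyramidalize, and that C6 and C5 would not yet be fully enolized. The forecaster argued that the delocalised nucleophile and the stabilised enolate product would favour a rather long forming bond and an early transition state.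

The calculation now takes up these questions in turn. As a convention, energies are given in electronic energy with zero-point energy at ωB97M-V/def2-TZVP//B3LYP-D3(BJ)/ma-def2-SVP (with p functions on hydrogen) in a conductor-like polarizable continuum model of dimethyl sulfoxide, unless something else is named, and a barrier is counted from the separated molecules; the geometries were optimised in that medium too.

What do the frontier orbitals of the two partners look like? One orbital to look at is the HOMO of partner A at -6.1 eV at B3LYP-D3(BJ)/ma-def2-SVP (with p functions on hydrogen). Its counterpart is the LUMO of partner B at -2.1 eV at B3LYP-D3(BJ)/ma-def2-SVP (with p functions on hydrogen). The gap from the HOMO of partner B to the LUMO of partner A at B3LYP-D3(BJ)/ma-def2-SVP (with p functions on hydrogen), 6.2 eV, is larger than the gap from the HOMO of partner A to the LUMO of partner B at B3LYP-D3(BJ)/ma-def2-SVP (with p functions on hydrogen), 4.0 eV.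

The saddle point itself has a single imaginary frequency of 469i cm-1. The forming bond is the next matter, and the optimised structure has C4-C9 measuring 1.98 Å at the transition state. The forecast of 2.20 Å for C4-C9 was 0.22 Å too long. The path ends with C4-C9 measuring 1.55 Å at the product end of the path.

By bond order is meant the Wiberg bond order in the IAO basis, by charge the IAO charge, at B3LYP-D3(BJ)/ma-def2-SVP (with p functions on hydrogen). How is the charge placed on the two carbons that meet? At C4 the path shows C4 with a charge of -0.27 e at the reactant end of the path and then C4 with a charge of -0.18 e at the transition state. At C9 the same two points show C9 with a charge of -0.23 e at the reactant end of the path and then C9 with a charge of -0.21 e at the transition state.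

How far have the bonds of the step come at the saddle point? The forming bond shows a bond order of 0.49 for C4-C9, and C4-C9 has covered 51% of the way to its product bond order. The drawn double bond of partner B shows a bond order of 1.41 for C9-C6, and its bond to the ester carbon shows a bond order of 1.18 for C6-C5. The bond from C4 to the nitro group shows a bond order of 1.09 for C4-N8. The blind forecast that the transition state would be early does not hold: the saddle point is central.

What remains is the energy of the step. Between its two sides the calculation arrives at a reaction energy in electronic energy with zero-point energy between the separate, relaxed molecules of the two sides at ωB97M-V/def2-TZVP//B3LYP-D3(BJ)/ma-def2-SVP (with p functions on hydrogen) in a conductor-like polarizable continuum model of dimethyl sulfoxide that comes to -1.5 kcal/mol. The saddle point stands at a 7.5 kcal/mol barrier in electronic energy with zero-point energy above the separated molecules at ωB97M-V/def2-TZVP//B3LYP-D3(BJ)/ma-def2-SVP (with p functions on hydrogen) in a conductor-like polarizable continuum model of dimethyl sulfoxide. The blind forecast of 10.0 kcal/mol for the barrier in electronic energy with zero-point energy above the separated molecules at ωB97M-V/def2-TZVP//B3LYP-D3(BJ)/ma-def2-SVP (with p functions on hydrogen) in a conductor-like polarizable continuum model of dimethyl sulfoxide was 2.5 kcal/mol too high.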